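Notes on one ring closure, starting from the drawing: `CC[C:8]([CH+]/[CH:4]=[CH:3]/C(F)(F)F)=[CH2:1]>>CC[C+:8]1C=[CH:4][C@@H:3](C(F)(F)F)[CH2:1]1`. C3 carries the trifluoromethyl group and one hydrogen. C1 is a methylene end, doubly bonded to C8. C8 carries the ethyl group. Between C8 and C4 stands an unlabelled carbon that holds the formal positive charge in the reactant, and C4 is doubly bonded to C3. So the chain runs C1, C8, the cationic carbon, C4, C3, with the methylene end at one terminus and the carbon bearing the trifluoromethyl group at the other. C1-C3 forms. C1-C8 drops to a single bond. C4-C3 drops to a single bond. In the product as drawn, the unlabelled carbon and C4 share the double bond, and the formal charge stands on C8, which still carries the ethyl group. The product holds a five-membered ring.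

The step drawn here, read from left to right, is a 4 pi electrocyclic ring closure of a pentadienyl cation.

How high is the climb to the saddle point of this closure? And how far does the number move with the method and the surrounding medium? One saddle point can be quoted with several correct numbers, so the convention goes down here. For these notes, the level is ωB97M-V/def2-TZVP//B3LYP-D3(BJ)/def2-SVP in the gas phase and the energies are given in electronic energy, unless something else is named; a barrier is counted from the reactant at its lowest located minimum. On that footing, the closure has a barrier of 8.5 kcal/mol in electronic energy above the reactant at its lowest located minimum at ωB97M-V/def2-TZVP//B3LYP-D3(BJ)/def2-SVP in the gas phase.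

What do other methods give on the same geometries? Side by side, the barrier in electronic energy above the reactant at its lowest located minimum in the gas phase, always with the saddle point and the minima on both sides as optimised at B3LYP-D3(BJ)/def2-SVP, comes to 9.8 kcal/mol at B3LYP-D3(BJ)/def2-SVP, 10.3 kcal/mol at B3LYP-D3(BJ)/def2-TZVP, 8.2 kcal/mol at PBE0-D3(BJ)/def2-SVP and 8.5 kcal/mol at ωB97M-V/def2-TZVP. How does each compare with the method that made the geometries? To start, going from B3LYP-D3(BJ)/def2-SVP to B3LYP-D3(BJ)/def2-TZVP//B3LYP-D3(BJ)/def2-SVP, in electronic energy in the gas phase, moves the barrier, counted from the reactant at its lowest located minimum, by 0.5 kcal/mol, which counts as about the same. For the other functional, going from B3LYP-D3(BJ)/def2-SVP to PBE0-D3(BJ)/def2-SVP//B3LYP-D3(BJ)/def2-SVP, in electronic energy in the gas phase, lowers the barrier, counted from the reactant at its lowest located minimum, by 1.6 kcal/mol.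

Now the surroundings of the cation. What does a continuum do to the climb? Four settings are on hand, and I take them one at a time. To begin, going from the gas phase to a conductor-like polarizable continuum model of acetonitrile at B3LYP-D3(BJ)/def2-SVP, in electronic energy, moves the barrier, counted from the reactant at its lowest located minimum, by 0.3 kcal/mol, which counts as about the same. Next, going from the gas phase to the SMD (solvation model based on density) continuum model of acetonitrile at B3LYP-D3(BJ)/def2-SVP, in electronic energy, moves the barrier, counted from the reactant at its lowest located minimum, by 0.7 kcal/mol, which counts as about the same. Then, going from the gas phase to a conductor-like polarizable continuum model of toluene at B3LYP-D3(BJ)/def2-SVP, in electronic energy, moves the barrier, counted from the reactant at its lowest located minimum, by 0.3 kcal/mol, which counts as about the same. Finally, going from the gas phase to the SMD (solvation model based on density) continuum model of toluene at B3LYP-D3(BJ)/def2-SVP, in electronic energy, moves the barrier, counted from the reactant at its lowest located minimum, by 0.6 kcal/mol, which counts as about the same.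

Where does the step lead? The closure shows a reaction energy in electronic energy between the minima at the two ends of the path at B3LYP-D3(BJ)/def2-SVP in the gas phase that comes to -34.8 kcal/mol. The path carries a reaction energy in electronic energy between the minima at the two ends of the path at ωB97M-V/def2-TZVP//B3LYP-D3(BJ)/def2-SVP in the gas phase that comes to -39.0 kcal/mol.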